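How much energy does an aryl radical need to bond to the terminal carbon of the allyl group on its own amide nitrogen? The step as drawn is `C(N(C(c1c(C)cco1)=O)c1[c:5]cc(cc1C(F)(F)F)N1C(=O)c2c(cccc2)C1=O)[CH:3]=[CH2:9]>>c12C(=O)N(c3c[c:5]4[CH2:9][CH:3]CN(C(=O)c5occc5C)c4c(C(F)(F)F)c3)C(c1cccc2)=O`. The drawing shows a closure of a six-membered ring by an aryl radical onto an allyl group.

Take the left side. C5 is the radical carbon of the benzene ring, and it stands right beside the ring carbon that bears the amide nitrogen. That nitrogen also carries the allyl group, whose double bond joins C3 and C9, and the carbonyl group of the methylfuran. On the other side of the nitrogen-bearing carbon stands the trifluoromethyl group, and a phthalimide nitrogen is attached elsewhere on the ring.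

Now compare the right side. One bond forms, C9-C5. The C9-C3 double bond turns into a single bond, and the product carries the radical on C3.

How close are C9 and C5 at the saddle, and how long is the alkene bond there? The optimised transition state has C9-C5 at 2.33 Å in the transition structure and a C9-C3 distance of 1.35 Å in the transition state. Beside that stand a C9-C3 distance of 1.32 Å at the reactant end of the path and a C9-C3 distance of 1.49 Å in the path's last minimum. The new bond comes to a C9-C5 distance of 1.51 Å at the path's product end.

What is the barrier, and where does the step end? For the energies, the measure is gas-phase electronic energy, from the starting minimum. The energies and structures rest on OrbMol v2, a neural network potential. The climb comes out as a barrier of 4.4 kcal/mol. The step as a whole carries a -39.0 kcal/mol reaction energy, between the path's two minima. The path was traced from one initial conformer. The potential approximates ωB97M-V in def2-TZVPD.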